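`COC(=O)[C:3]1=[CH:2][C@@H:7]2[C@@H](Cl)[C@H](C)[C@H:5]1[O:6][C:4]2=O`

The bonds to settle are C7-C4, C5-O6, C7-C2, C3-C5, O6-C4 and C2-C3, in this reaction: `COC(=O)[C:3]1=[CH:2][C@@H:7]2[C@@H](Cl)[C@H](C)[C@H:5]1[O:6][C:4]2=O>>COC(=O)[C:3]1=[CH:5][C@@H](C)[C@H](Cl)[CH:7]=[CH:2]1.O=[C:4]=[O:6]`.

As drawn, from left to right, this step is a retro-Diels-Alder loss of carbon dioxide from the bicyclic adduct of a 2-pyrone and an alkene.

What stands on the left? A six-membered carbon ring with one double bond, spanned between two of its atoms by a two-atom bridge of one oxygen and one carbonyl carbon. That bridge is a cyclic ester. The ring also carries a methyl ester group, a chlorine and a methyl group.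

Which atoms carry the bridge? C5 holds the oxygen O6, C7 holds the carbonyl carbon C4, and O6 and C4 are bonded to each other. C5 and C7 each bear one hydrogen. C5 is also bonded to C3 and to the ring carbon with the methyl group, C7 to C2 and to the ring carbon with the chlorine. The ring double bond is C2-C3, where C3 bears the methyl ester group and C2 a hydrogen.

What stands on the right? Two molecules: carbon dioxide, `O=[C:4]=[O:6]`, and a six-membered carbon ring with two double bonds, `COC(=O)C1=C[C@@H](C)[C@H](Cl)C=C1`. C4, O6 and the carbonyl oxygen on C4 make up the carbon dioxide.

What is gone, and what is new? C7-C4 breaks and C5-O6 breaks. C7-C2 rises to a double bond, C3-C5 rises to a double bond, and C2-C3 drops to a single bond. O6-C4 rises to a double bond.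

Where does the ester group stand in the new ring? The atoms C5, C3, C2 and C7 form a diene, and C3, an inner atom of that diene, bears the group.

Each reaction energy is taken between the separate, relaxed molecules of the two sides; the comparison is of electronic energies in the gas phase; both levels are run on one set of geometries, from B3LYP-D3(BJ)/def2-SVP.

The reaction energy of this step is -4.3 kcal/mol at B3LYP-D3(BJ)/def2-SVP, -11.3 kcal/mol at B3LYP-D3(BJ)/def2-TZVP; that is a shift of -7.0 kcal/mol.

Over 384 counted steps of this class, the median shift is -6.7 kcal/mol and eight of ten fall between -7.5 kcal/mol and -6.2 kcal/mol; this step is among those counted and lies inside that span.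

With a further step of this class in hand, the reaction energy at B3LYP-D3(BJ)/def2-TZVP is estimated as the one at B3LYP-D3(BJ)/def2-SVP less 6.7 kcal/mol, give or take 0.8 kcal/mol, that span's farthest reach from its median; that margin is on the change of level alone.

Worked on this step, -4.3 kcal/mol less 6.7 kcal/mol makes -11.0 kcal/mol; the value computed at B3LYP-D3(BJ)/def2-TZVP is -11.3 kcal/mol; 0.3 kcal/mol apart, inside the margin.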